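Which ring of atoms carries the change? The structures as drawn show it: `CS[C:9](=[S:8])[O:4][CH2:1]/[CH:6]=[CH:5]/c1cc(F)cc(F)c1>>CS[C:9]([S:8][C@H:5](c1cc(F)cc(F)c1)[CH:6]=[CH2:1])=[O:4]`. In the reactant, S8 is double-bonded to C9, C9 is bonded to O4, O4 to C1 and C1 to C6, and C6 is double-bonded to C5, which bears the aryl group. That makes a chain of six atoms from S8 to C5. The new bond S8-C5 closes the chain, and O4-C1 breaks. At the saddle point the six reacting atoms form a ring, and the calculation finds it in the shape of a boat. What else has to happen on the way to the product? C9-O4 rises to a double bond, S8-C9 drops to a single bond, C1-C6 rises to a double bond and C6-C5 drops to a single bond. The step drawn here, read from left to right, is a [3,3] rearrangement of an O-allylic thiono compound to the S-allylic thiolo compound, drawn as one step.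

The saddle point and the minima on both sides were optimised at B3LYP-D3(BJ)/def2-SVP, and every other level named here is a single point on those geometries. What, then, has to be known? How high is the barrier at the level of the geometry? What does each other level do to that number? And where does the product stand against the reactant? Unless something else is named, an energy here is an electronic energy at B3LYP-D3(BJ)/def2-SVP in the gas phase and a barrier is counted from the reactant at its lowest located minimum.

Begin with one exchange alone, the basis set, with the same functional: going from B3LYP-D3(BJ)/def2-SVP to B3LYP-D3(BJ)/def2-TZVP//B3LYP-D3(BJ)/def2-SVP, in electronic energy in the gas phase, lowers the barrier, counted from the reactant at its lowest located minimum, by 1.6 kcal/mol. Now take a different functional: going from B3LYP-D3(BJ)/def2-SVP to ωB97M-V/def2-TZVP//B3LYP-D3(BJ)/def2-SVP, in electronic energy in the gas phase, raises the barrier, counted from the reactant at its lowest located minimum, by 6.3 kcal/mol. A further functional comes next, on the basis set of the geometry: going from B3LYP-D3(BJ)/def2-SVP to ωB97X-D/def2-SVP//B3LYP-D3(BJ)/def2-SVP, in electronic energy in the gas phase, raises the barrier, counted from the reactant at its lowest located minimum, by 7.9 kcal/mol. That same functional with the other basis set remains: going from B3LYP-D3(BJ)/def2-SVP to ωB97X-D/def2-TZVP//B3LYP-D3(BJ)/def2-SVP, in electronic energy in the gas phase, raises the barrier, counted from the reactant at its lowest located minimum, by 6.5 kcal/mol.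

Shifts alone leave the barriers themselves unnamed, so what are they? On the geometries optimised at B3LYP-D3(BJ)/def2-SVP, the saddle point's and those of the minima on both sides, the barrier in electronic energy above the reactant at its lowest located minimum in the gas phase comes to 24.2 kcal/mol at B3LYP-D3(BJ)/def2-SVP, 22.6 kcal/mol at B3LYP-D3(BJ)/def2-TZVP, 30.5 kcal/mol at ωB97M-V/def2-TZVP, 32.1 kcal/mol at ωB97X-D/def2-SVP and 30.7 kcal/mol at ωB97X-D/def2-TZVP.

A barrier says nothing of where the path ends. How does the product stand against the reactant? The calculation has a reaction energy of -6.6 kcal/mol in electronic energy between the reactant and the product, each at its lowest located minimum at B3LYP-D3(BJ)/def2-SVP in the gas phase. Next to it stands a reaction energy of -8.9 kcal/mol in electronic energy between the reactant and the product, each at its lowest located minimum at B3LYP-D3(BJ)/def2-TZVP//B3LYP-D3(BJ)/def2-SVP in the gas phase. The remaining three levels, in the same order, bring a reaction energy of -9.5 kcal/mol in electronic energy between the reactant and the product, each at its lowest located minimum at ωB97M-V/def2-TZVP//B3LYP-D3(BJ)/def2-SVP in the gas phase, a reaction energy of -7.1 kcal/mol in electronic energy between the reactant and the product, each at its lowest located minimum at ωB97X-D/def2-SVP//B3LYP-D3(BJ)/def2-SVP in the gas phase and a reaction energy of -9.3 kcal/mol in electronic energy between the reactant and the product, each at its lowest located minimum at ωB97X-D/def2-TZVP//B3LYP-D3(BJ)/def2-SVP in the gas phase.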